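Student: In the opening of `N#C[C:3]1(N)[CH:7]=[C:4](N)[NH:6]1` to `[H]/N=C(N)/C=C(/N)C#N`, what happens to the ring bonds along the way, and where does the top of the climb lie?

Tutor: Begin with the bonds. The only bond that breaks is C3-N6. No new bond forms. Look at the labelled reactant, `N#C[C:3]1(N)[CH:7]=[C:4](N)[NH:6]1`. It holds a ring of four atoms: C3, C7, C4 and N6. C3 carries the cyano group and an amino group, C4 carries the other amino group, C7 carries a hydrogen, and N6 is the ring nitrogen with its own hydrogen. In the ring as drawn, C4-C7 is the double bond, and the other ring bonds are single.

Now the labelled product, `[H]/[N:6]=[C:4](N)/[CH:7]=[C:3](/N)C#N`. The ring is gone and a chain is left, running from N6 through C4 and C7 to C3. The drawing tells us what goes with the break: C3-C7 rises to a double bond, C4-C7 drops to a single bond, and C4-N6 rises to a double bond. The whole event, `N#C[C:3]1(N)[CH:7]=[C:4](N)[NH:6]1>>[H]/[N:6]=[C:4](N)/[CH:7]=[C:3](/N)C#N`, involves only these four ring atoms, and at the transition state the reacting atoms form a ring of four atoms.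

That leaves three things the drawings cannot tell. How long is C3-N6 at the two ends of the stretch in which the bonds change, and what bond order does it have there? Where on that stretch does the transition state lie? And how high is the climb?

Two conventions come in here, and then we can walk the path. On energies: unless something else is named, an energy here is an electronic energy at B3LYP-D3(BJ)/def2-SVP in the gas phase, and a barrier is counted from the minimum at the reactant end of the path. On the bookkeeping of bonds: charges are IAO charges and bond orders are Wiberg bond orders in the IAO basis.

Start at the reactant end and keep your eye on the bond between the cyano-bearing carbon and the ring nitrogen. In the calculation, at 3% of the stretch of the path in which the bonds change the electronic energy at B3LYP-D3(BJ)/def2-SVP in the gas phase is 2.3 kcal/mol above the minimum at the reactant end of the path, with C3-N6 at 1.61 Å (bond order 0.82).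

Next, ask whether the four changes come as one event or as several. Along the path the bonds change in one stage. For the breaking bond itself, C3-N6 is half changed at 49% of the stretch of the path in which the bonds change.

Then the saddle point. Where is it? The transition state lies at 50% of that stretch, and judged by how far the bond changes have come, the transition state is central.

Now go on to the product end of the stretch and look again at the same pair of atoms, C3 and N6, and at the energy there. The computed path shows that at 98% of the stretch of the path in which the bonds change the electronic energy at B3LYP-D3(BJ)/def2-SVP in the gas phase is 0.7 kcal/mol above the minimum at the reactant end of the path, with C3-N6 at 2.38 Å (bond order 0.10).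

What remains is your question about the height. The path's own level yields a barrier in electronic energy above the minimum at the reactant end of the path at B3LYP-D3(BJ)/def2-SVP in the gas phase that comes to 10.8 kcal/mol. A single-point energy on the same geometries gives a barrier in electronic energy above the minimum at the reactant end of the path at ωB97M-V/def2-TZVP//B3LYP-D3(BJ)/def2-SVP in the gas phase that comes to 15.0 kcal/mol.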